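Notes to self on `CN[C:6](C(C)[CH3:7])=[O:3]>>CN[C@@:6]1([OH:3])[C@H](C)[CH2:7]1`. Start with what sits around the reacting atoms. C6 is the carbonyl carbon of a secondary amide: it carries O3 by a double bond, the methylamino nitrogen, and the methine carbon of an isopropyl group. C7 is one of the two methyl carbons on that methine, and H7 is one of its hydrogens. In the product `CN[C@:6]1([OH:3])[CH2:7][C@H]1C` C6, C7 and the methine carbon make a three-membered ring, and C6 carries both a hydroxyl group and the methylamino group.

Bond bookkeeping from the drawings. C6-C7 forms and closes the ring. O3-H7 forms and gives the hydroxyl group. C7-H7 breaks. C6-O3 drops to a single bond. The reacting atoms C6, O3, H7 and C7 make a ring of four atoms at the transition state.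

What would one expect from the structures alone? The forecaster reasoned that the amide carbonyl is a poor partner for attack at carbon and that the methyl hydrogen sits in a strong, non-acidic bond. It reasoned that the hydrogen must cross a cramped four-membered arrangement, so the barrier should be very high. The forecaster judged the reaction to be strongly uphill, so the transition state should be late. On the sequence, the forecaster argued that O3 would become a good acceptor only once the carbonyl pi system is disturbed, so the breaking of the bond from carbon to hydrogen should come before the making of the bond from oxygen to hydrogen. The forecaster pictured the hydrogen transfer around the saddle with the ring closure afterwards, so the path should run in two stages.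

Now the path itself, from the reactant end. Conventions once: what follows is electronic energy at B3LYP-D3(BJ)/def2-SVP in the gas phase wherever nothing else is named, with each barrier counted from the minimum at the reactant end of the path. Also, by bond order is meant the Wiberg bond order in the IAO basis, by charge the IAO charge.

The thing to look at near the start of the stretch is where H7 stands between C7 and O3, and the distance from C6 to C7. In the calculation, 3% into the stretch of the path in which the bonds change, the electronic energy at B3LYP-D3(BJ)/def2-SVP in the gas phase stands at 24.8 kcal/mol above the minimum at the reactant end of the path; C6-C7 is 2.27 Å long (bond order 0.02), O3-H7 is 1.68 Å long (0.08), C7-H7 is 1.22 Å long (0.86).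

Next question: where does the top of the path lie? The optimised saddle point answers that: the transition state comes at 38% of the stretch of the path in which the bonds change. For the atoms there, 38% into the stretch of the path in which the bonds change, the electronic energy at B3LYP-D3(BJ)/def2-SVP in the gas phase stands at 80.2 kcal/mol above the minimum at the reactant end of the path; C6-C7 is 2.20 Å long (bond order 0.29), O3-H7 is 1.00 Å long (0.70), C7-H7 is 2.09 Å long (0.12). The climb comes out as a barrier of 80.2 kcal/mol in electronic energy above the minimum at the reactant end of the path at B3LYP-D3(BJ)/def2-SVP in the gas phase. A single point on the same geometry gives a barrier of 79.7 kcal/mol in electronic energy above the minimum at the reactant end of the path at ωB97M-V/def2-TZVP//B3LYP-D3(BJ)/def2-SVP in the gas phase. On the height: the blind forecast of 80.0 kcal/mol for the barrier in electronic energy above the minimum at the reactant end of the path at B3LYP-D3(BJ)/def2-SVP in the gas phase lies 0.2 kcal/mol under the calculated value and counts as a hit. As to the position of the saddle, the blind forecast that the transition state would be late holds: judged by how far the bond changes have come, the transition state is late.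

Then the sequence of the bond changes. For the two bonds to H7 the markers are these: C7-H7 reaches half of its change at 20% of the stretch of the path in which the bonds change, and O3-H7 reaches half of its change at 22% of that stretch. The blind forecast that C7-H7 would change before O3-H7 along the path does not hold: along the path C7-H7 and O3-H7 change together. The ring bond has its own marker: C6-C7 reaches half of its change at 53% of the stretch of the path in which the bonds change. Computed bond orders say that along the path C7-H7 changes before C6-C7, and likewise along the path C6-C7 lags behind O3-H7.

What remains is the product end of the stretch, where the ring bond and the new hydroxyl group are the things to check. There, 98% into the stretch of the path in which the bonds change, the electronic energy at B3LYP-D3(BJ)/def2-SVP in the gas phase stands at 62.5 kcal/mol above the minimum at the reactant end of the path; C6-C7 is 1.74 Å long (bond order 0.81), O3-H7 is 0.96 Å long (0.85), C7-H7 is 2.40 Å long (0.00).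

Finally, the number of stages: the blind forecast that the path would run in two stages does not hold: the path runs in one stage.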